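One bond has to be made and two have to be broken in `N#C[C@H:7]([CH2:3]C(F)(F)F)[O:1][CH:8]=[O:6]>>N#C/[CH:7]=[CH:3]/C(F)(F)F.[O:1]=[CH:8][OH:6]`: H3-O6 forms, while H3-C3 and C7-O1 break. Read the left side the way one reads any starting material. C7 carries the cyano group and the ester oxygen O1, and its neighbour C3 carries the trifluoromethyl group and the hydrogen H3. C8 links O1 to the carbonyl oxygen O6. The right side holds two molecules: an alkene, drawn with the cyano and trifluoromethyl groups on opposite sides of the double bond, and formic acid, with the former H3 now on O6. To get there, C3-C7 rises to a double bond, O1-C8 gains double-bond character and C8-O6 drops to a single bond.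

The step drawn here, read from left to right, is an ester pyrolysis (syn elimination of an acid from a carboxylic or carbonic ester).

At the saddle point the reacting atoms form a ring of six atoms. That saddle point and the minima on both sides were optimised at B3LYP-D3(BJ)/def2-SVP, and every other level in this text is a single point on those structures. Anyone planning a reaction looks for a barrier, and here there are several to read. How high is the climb from the ester to this saddle point? How far does that number differ from one level to the next? And what does the change from the ester to the two products come to?

The level is B3LYP-D3(BJ)/def2-SVP in the gas phase, the energies are given in electronic energy and a barrier is counted from the reactant at its lowest located minimum, unless something else is named. For the climb to the saddle point, the optimisation's own level gives a 45.6 kcal/mol barrier in electronic energy above the reactant at its lowest located minimum at B3LYP-D3(BJ)/def2-SVP in the gas phase. Taking the levels one functional at a time, the opening single point yields a 48.4 kcal/mol barrier in electronic energy above the reactant at its lowest located minimum at B3LYP-D3(BJ)/6-31G(d)//B3LYP-D3(BJ)/def2-SVP in the gas phase. The next single point yields a 55.4 kcal/mol barrier in electronic energy above the reactant at its lowest located minimum at M06-2X/6-31G(d)//B3LYP-D3(BJ)/def2-SVP in the gas phase. The remaining one yields a 52.6 kcal/mol barrier in electronic energy above the reactant at its lowest located minimum at M06-2X/6-311+G(d,p)//B3LYP-D3(BJ)/def2-SVP in the gas phase.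

Now the reaction energies, with the four levels in the same order. For the step as a whole, the calculation starts with a 16.4 kcal/mol reaction energy in electronic energy between the separate, relaxed molecules of the two sides at B3LYP-D3(BJ)/def2-SVP in the gas phase. Beside it stands an 18.9 kcal/mol reaction energy in electronic energy between the separate, relaxed molecules of the two sides at B3LYP-D3(BJ)/6-31G(d)//B3LYP-D3(BJ)/def2-SVP in the gas phase. The next entry is a 21.8 kcal/mol reaction energy in electronic energy between the separate, relaxed molecules of the two sides at M06-2X/6-31G(d)//B3LYP-D3(BJ)/def2-SVP in the gas phase. The remaining level gives a 15.2 kcal/mol reaction energy in electronic energy between the separate, relaxed molecules of the two sides at M06-2X/6-311+G(d,p)//B3LYP-D3(BJ)/def2-SVP in the gas phase.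

How far apart are the barriers, each held against the level of the optimisation? Set against B3LYP-D3(BJ)/def2-SVP, B3LYP-D3(BJ)/6-31G(d)//B3LYP-D3(BJ)/def2-SVP raises the barrier, counted from the reactant at its lowest located minimum, by 2.8 kcal/mol; both barriers are in electronic energy in the gas phase. In the next case, set against B3LYP-D3(BJ)/def2-SVP, M06-2X/6-31G(d)//B3LYP-D3(BJ)/def2-SVP raises the barrier, counted from the reactant at its lowest located minimum, by 9.8 kcal/mol; both barriers are in electronic energy in the gas phase. For the remaining single point, set against B3LYP-D3(BJ)/def2-SVP, M06-2X/6-311+G(d,p)//B3LYP-D3(BJ)/def2-SVP raises the barrier, counted from the reactant at its lowest located minimum, by 7.0 kcal/mol; both barriers are in electronic energy in the gas phase.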